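`C[C@H:7]1[CH:9]=[C:1](c2ccc(F)cc2)[CH2:6][S:5]1(=O)=O>>C/[CH:7]=[CH:9]/[C:1](c1ccc(F)cc1)=[CH2:6].O=[S:5]=O`

`CC(=O)OC[C:1]1=[CH:9][C@H:7](C)[S:5](=O)(=O)[CH2:6]1>>CC(=O)OC[C:1](/[CH:9]=[CH:7]/C)=[CH2:6].O=[S:5]=O`

The two reactions drawn here belong to one class: read from left to right, each is a cheletropic loss of sulfur dioxide from a 3-sulfolene to a diene.

Same in both: a five-membered ring of S5, C6, C1, C9 and C7. S5 carries two oxo oxygens and is bonded to C6 and C7 in the ring. C6 is a methylene, C1 and C9 share the ring double bond, and C7 is a stereocentre carrying a hydrogen and a methyl group. Both reactions break C7-S5 and C6-S5. The ring opens, and S5 leaves with its two oxygens as sulfur dioxide, one product of each reaction. In the carbon chain left behind, C7-C9 rises to a double bond, C1-C6 rises to a double bond, and C9-C1 drops to a single bond.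

The one change is the group on C1. In the 4-fluorophenyl member it is a benzene ring joined to C1 through one ring carbon, with fluorine on the carbon opposite. In the acetoxymethyl member it is a methylene joined to C1, and that methylene carries the oxygen of an acetate ester. C1 has no bond to S5, so it stands on neither bond that breaks. It is bonded to C6, one of the two carbons that lose S5, and to C9, which is bonded to C7, the other one.

The second product is an open-chain diene running from the terminal methylene C6 through C1 and C9 to C7, which keeps its methyl group. The double bond between C7 and C9 is drawn trans, and C1 still carries the changed group.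

The energies at both levels rest on the geometries optimised at B3LYP-D3(BJ)/def2-SVP; gaps of 1.0 kcal/mol or less are left uncalled; electronic energy and the gas phase apply to every barrier here; the two barriers have the same kind of zero: the reactant at its lowest located minimum.

The 4-fluorophenyl member comes to a barrier of 19.5 kcal/mol at B3LYP-D3(BJ)/def2-SVP, the acetoxymethyl member to one of 16.2 kcal/mol; the gap is 3.3 kcal/mol, and the lower barrier is the acetoxymethyl member's.

At B3LYP-D3(BJ)/def2-TZVP, the 4-fluorophenyl member has a barrier of 23.1 kcal/mol and the acetoxymethyl member one of 22.2 kcal/mol: the two lie 0.9 kcal/mol apart, too close to call.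

The 4-fluorophenyl member's barrier moves by +3.6 kcal/mol from B3LYP-D3(BJ)/def2-SVP to B3LYP-D3(BJ)/def2-TZVP, the acetoxymethyl member's by +6.0 kcal/mol; the gap, the acetoxymethyl member's barrier less the 4-fluorophenyl member's, goes from -3.3 kcal/mol to -0.9 kcal/mol: a move of 2.4 kcal/mol.

Across 397 counted pairs of 293 reactions in this class, a gap moves by 0.5 kcal/mol in the median where a barrier moves by 5.1 kcal/mol (sizes alone), and by 1.2 kcal/mol or less in eight pairs of ten; where the gap is called at B3LYP-D3(BJ)/def2-SVP, in 225 pairs, the order holds at B3LYP-D3(BJ)/def2-TZVP in 183, turns in none and is too close to call in 42; this pair is among those counted.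

For a further pair of this class, carry the gap over from B3LYP-D3(BJ)/def2-SVP to B3LYP-D3(BJ)/def2-TZVP unchanged and allow 1.2 kcal/mol, which covers eight cases of ten; a single barrier is another matter: its median move, 5.1 kcal/mol, is at least twice the gap's, 0.5 kcal/mol; none of these numbers says how accurate either level is.

Worked on this pair: a move of 2.4 kcal/mol, beyond the allowance of 1.2 kcal/mol; the acetoxymethyl member has the lower barrier at B3LYP-D3(BJ)/def2-SVP; at B3LYP-D3(BJ)/def2-TZVP the two are too close to call.

How often such an estimate holds was counted on some computed cases of the class; for further cases it may hold less often.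

With the geometries unchanged, a better level, ωB97M-V/def2-TZVP, gives barriers of 32.4 kcal/mol for the 4-fluorophenyl member and 30.7 kcal/mol for the acetoxymethyl member.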